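Notes to self on the closure of `C=CN=C=N` to `[H]/N=C1/C2CN12`; labelled, the step is `N=[C:8]=[N:5][CH:2]=[CH2:9]>>[H]/N=[C:8]1\[N:5]2[CH2:9][CH:2]12`.

Start with what is drawn. N5 sits in the middle of the reactant: on one side it carries the vinyl group, C2 with the terminal methylene C9, and on the other side it is doubly bonded to C8. C8 in turn is doubly bonded to an outer nitrogen that bears one hydrogen, so C8 is a carbon with two cumulated double bonds. In the product that outer imine group is still there, now hanging off a ring. C2-C8 forms and C9-N5 forms. C2-C9 drops to a single bond, and N5-C8 drops to a single bond. Nothing on the list breaks. The product has two three-membered rings that share the bond between N5 and C2. The reacting atoms C2, C8, N5 and C9 make a ring of four atoms at the transition state.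

What would one expect from the drawings alone? The forecaster reasoned that the cost should come from distorting an open chain into two small fused rings. It argued that the saddle point would already have to look much like the product, so it expected a late transition state. On the sequence, the forecaster pictured C8 as the electrophilic site of the cumulated unit. It thought that closing C2 onto C8 would be the contact that uses this polarity directly, and that C9 would then be pinned next to N5. The forecaster therefore expected C2-C8 to go earlier and C9-N5 to complete afterward, and it expected both to happen in a single stage through one transition state. For the height of the barrier it guessed a value on the grounds that no breaking bond would give relief.

Now along the path. Conventions for myself: what follows is electronic energy at B3LYP-D3(BJ)/def2-SVP in the gas phase wherever nothing else is named, with each barrier counted from the minimum at the reactant end of the path. Also, the bond orders are of Wiberg's kind, in the IAO basis.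

What to look at near the reactant end is where the two pairs of atoms stand relative to each other: at 1% of the stretch of the path in which the bonds change the electronic energy at B3LYP-D3(BJ)/def2-SVP in the gas phase is 18.7 kcal/mol above the minimum at the reactant end of the path, with C2-C8 at 2.06 Å (bond order 0.07), C9-N5 at 2.39 Å (0.07).

Where is the top? The climb comes out as a 72.9 kcal/mol barrier in electronic energy above the minimum at the reactant end of the path at B3LYP-D3(BJ)/def2-SVP in the gas phase. Single points on the same geometries give a 67.6 kcal/mol barrier in electronic energy above the minimum at the reactant end of the path at ωB97M-V/def2-TZVP//B3LYP-D3(BJ)/def2-SVP in the gas phase. On the height, the blind forecast of 62.0 kcal/mol for the barrier in electronic energy above the minimum at the reactant end of the path at B3LYP-D3(BJ)/def2-SVP in the gas phase came out 10.9 kcal/mol too low.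

Location of the saddle point next. The blind forecast that the transition state would be late holds: judged by how far the bond changes have come, the transition state is late.

Then the two new bonds against each other. At the transition state, C2-C8 is further along than C9-N5. As for the sequence over the whole path, the blind forecast that C2-C8 would change before C9-N5 along the path holds: along the path C2-C8 changes before C9-N5.

Does anything interrupt the path between the two closures? The forecast that the path would run in one stage holds: the path has a single stage.

Finally the product end, where the thing to check is the two ring-closing contacts and the energy that remains: at 98% of the stretch of the path in which the bonds change the electronic energy at B3LYP-D3(BJ)/def2-SVP in the gas phase is 49.7 kcal/mol above the minimum at the reactant end of the path, with C2-C8 at 1.44 Å (bond order 0.99), C9-N5 at 1.65 Å (0.87).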